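Which bonds are made and broken in `O=[C:5]1[CH:4]=[C:1](C(F)(F)F)[CH2:8]1>>O=[C:5]=[CH:4][C:1](C(F)(F)F)=[CH2:8]`, and how high is the barrier for it?

Start with the bonds: C5-C8 breaks, no new bond forms between atoms that were apart, and the other three bonds of the ring change their order. The step drawn here, read from left to right, is an electrocyclic ring opening of a cyclobutenone to a vinylketene.

Take the reactant atom by atom. Its ring has four members, C5, C4, C1 and C8, joined in that sequence, with C8 bonded back to C5. C5 is the carbonyl carbon: it carries the oxygen by a double bond outside the ring and has no hydrogen. C4 bears one hydrogen and is joined to C1 by the one carbon-carbon double bond of the ring. C1 has no hydrogen and bears the trifluoromethyl group, the one carbon substituent on the ring. C8 is a methylene carbon with two hydrogens, and it links C1 to C5.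

Now the changes. With C5-C8 broken, the ring is open between the carbonyl carbon and the methylene carbon. C5-C4 rises to a double bond, C1-C8 rises to a double bond, and C4-C1 drops to a single bond. The product `[CH2:8]=[C:1]([CH:4]=[C:5]=O)C(F)(F)F` is an open chain: C5 now bears two double bonds, one to oxygen and one to C4, and C8 is a methylene end doubly bonded to C1, which still bears the trifluoromethyl group. No hydrogen changes its carbon, and the two species are isomers.

Counted from the minimum at the reactant end of the path: electronic energies, gas phase, geometries from B3LYP-D3(BJ)/def2-SVP throughout. This step's barrier is 27.8 kcal/mol at M06-2X/def2-TZVP and 28.4 kcal/mol at ωB97M-V/def2-TZVP: it moves by +0.6 kcal/mol. Its class, 95 steps computed alike, has a median of +1.0 kcal/mol for that change, with eight of ten from +0.6 kcal/mol to +1.5 kcal/mol: this step lies at the lower edge of that span. In eight of ten or more of these steps the class's median, added to the barrier at M06-2X/def2-TZVP, gave the barrier at ωB97M-V/def2-TZVP to within 0.5 kcal/mol: on a next step of the class computed alike allow for that much. For this step the sum is 28.8 kcal/mol and the barrier at ωB97M-V/def2-TZVP 28.4 kcal/mol: 0.4 kcal/mol apart, within the allowance; taken as it is, the barrier at M06-2X/def2-TZVP misses that at ωB97M-V/def2-TZVP by 0.6 kcal/mol; this step is one of the 95 steps counted.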